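Question: by what kind of saddle point, and over what barrier, does the step `C[BH-:7](C)[N+:5](c1ccccc1)=[CH2:3]>>C[B:7](C)[N:5](c1ccccc1)[CH3:3]` pass from reactant to product?

Boron B7 carries two methyl groups and the hydrogen H7, and it is bonded to N5, which bears a phenyl group. B7 is drawn with a formal negative charge and N5 with a formal positive one. N5 is joined by a double bond to the methylene end C3. B7 and C3 are both bonded to N5, so the two atoms that exchange H7 stand one atom apart. H7 has to move from B7 to C3: B7-H7 breaks and H7-C3 forms, and C3-N5 drops to a single bond.

The step drawn here, read from left to right, is a hydride shift from boron to carbon in the Lewis adduct of a borane and an imine.

The step starts from the Lewis adduct of the borane and the imine, and the B-N bond stays; this calculation treats that adduct alone, in the gas phase.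

From these structures the forecaster reasoned that H7 would have to swing across a short angle at N5. The forecaster judged that this swing would set the height of the barrier. At the saddle point B7-H7 should be stretched, and the forecaster expected H7-C3 to be still long. The forecaster reasoned that B7-H7 would have moved further toward its product bond order than H7-C3.

The first thing to settle is the geometry. The optimised saddle point has lengths of 1.95 Å for H7-C3 and 1.26 Å for B7-H7 at the transition state. The forecast of 1.50 Å for H7-C3 was 0.45 Å too short. At the boron end, the forecast of 1.36 Å for B7-H7 was 0.10 Å too long, which counts as a hit. For comparison, the reactant has B7-H7 measuring 1.23 Å at the reactant end of the path, and the optimised product has H7-C3 measuring 1.10 Å at the product end of the path.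

The next question is how far each bond has come. The charges are IAO charges and the bond orders are of Wiberg's kind, in the IAO basis, at B3LYP-D3(BJ)/def2-SVP. The saddle point has H7-C3 with a bond order of 0.10 at the transition state and B7-H7 with a bond order of 0.78. In terms of progress, H7-C3 has made 10% of its change in bond order, and B7-H7 has made 17% of its change in bond order. The blind forecast that B7-H7 would be further along than H7-C3 at the transition state has the numbers leaning in its favour: the changes in bond order put B7-H7 ahead, though the lead is not large enough on every measure for a firm call. Taking the pair, on average the two forming and breaking bonds stand at 14% of their change in bond order at the transition state, and the saddle point is early. The same two bonds give a synchronicity of 0.73 at the transition state.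

Two further bonds meet at N5, and the saddle point has C3-N5 with a bond order of 1.54 at the transition state and B7-N5 with a bond order of 0.51. What charge does the moving atom carry? The reactant has a charge of -0.07 e on H7 at the reactant end of the path, and the saddle point has a charge of -0.01 e on H7 at the transition state. As for the shape of the route, the path has a single stage.

That leaves the energies. Barriers are counted from the minimum at the reactant end of the path; unless something else is named they are given in free energy (low modes after Grimme, 1 atm), in the gas phase, at ωB97M-V/def2-TZVP//B3LYP-D3(BJ)/def2-SVP. For the climb, the calculation gives a barrier in free energy (low modes after Grimme, 1 atm) above the minimum at the reactant end of the path at ωB97M-V/def2-TZVP//B3LYP-D3(BJ)/def2-SVP in the gas phase that comes to 23.6 kcal/mol. The blind forecast of 16.0 kcal/mol for the barrier in free energy (low modes after Grimme, 1 atm) above the minimum at the reactant end of the path at ωB97M-V/def2-TZVP//B3LYP-D3(BJ)/def2-SVP in the gas phase was 7.6 kcal/mol too low. The step closes with a reaction energy in free energy (low modes after Grimme, 1 atm) between the minima at the two ends of the path at ωB97M-V/def2-TZVP//B3LYP-D3(BJ)/def2-SVP in the gas phase that comes to -37.9 kcal/mol.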